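Read the bonds off the drawn reaction, `C[N+:7](=[CH2:8])[N-:5]C(=O)C(F)(F)F.[CH:3]#[CH:2]>>C[N:7]1[CH2:8][CH:3]=[CH:2][N:5]1C(=O)C(F)(F)F`: C8-C3 and N5-C2 form, while C8-N7 drops to a single bond and C3-C2 goes from a triple to a double bond.

The step drawn here, read from left to right, is a 1,3-dipolar cycloaddition of an azomethine imine to an alkyne.

What does the azomethine imine bring to the reacting atoms? In `[CH2:8]=[N+:7](C)[N-:5]C(=O)C(F)(F)F`, C8 is a methylene end, double-bonded to N7, and N7 bears the formal positive charge and a methyl group. N5, bonded to N7, bears the formal negative charge and a trifluoroacetyl group: a carbonyl carbon that carries a trifluoromethyl group.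

What does the alkyne bring? In `[CH:3]#[CH:2]`, C3 and C2 each carry one hydrogen, and the two ends are alike as drawn.

What comes out? In the product `C[N:7]1[CH2:8][CH:3]=[CH:2][N:5]1C(=O)C(F)(F)F`, a five-membered ring runs through N7, C8, C3, C2 and N5, and both nitrogens are formally neutral.

Each barrier stands above the separated molecules; the barriers told here are electronic energies, all at B3LYP-D3(BJ)/def2-SVP; no structure was relaxed in a solvent model: each such model acts on the gas-phase geometries as they are.

This step's barrier stands at 5.4 kcal/mol in the gas phase and at 7.5 kcal/mol in a conductor-like polarizable continuum model of toluene; that makes a shift of +2.1 kcal/mol.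

Looking at all 392 counted steps of this class, the median shift of the barrier is +2.1 kcal/mol; eight of ten lie between +1.1 kcal/mol and +3.2 kcal/mol; this step, itself counted, lies within that span.

Should a further step of the class come up, to get the barrier in the conductor-like model of toluene, add 2.1 kcal/mol to the one in the gas phase, plus or minus 1.1 kcal/mol, the span's greatest distance from the median; the margin is as wide as the shift scatters in the class and says nothing of a model's accuracy; more than half of the median shift is margin here (1.1 kcal/mol of 2.1 kcal/mol): the direction carries to a further step, the size much less so.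

Put to this step, the rule gives 5.4 kcal/mol plus 2.1 kcal/mol, or 7.5 kcal/mol: to the tenth the barrier computed in the conductor-like model of toluene; without the 2.1 kcal/mol of the rule the gap is 2.1 kcal/mol.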